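`O=[S@@:6]1[CH2:9][CH:4]=[CH:8][CH2:7][O:1]1>>O=[S:6]=[O:1].[CH2:9]=[CH:4][CH:8]=[CH2:7]`

`C[Si](C)(C)[C:4]1=[CH:8][CH2:7][O:1][S@@:6](=O)[CH2:9]1>>C[Si](C)(C)[C:4]([CH:8]=[CH2:7])=[CH2:9].O=[S:6]=[O:1]`

Each of the two reactions drawn here, read from left to right, is a retro-hetero-Diels-Alder loss of sulfur dioxide from a sultine to a diene.

What stays the same in both reactions is the ring and the way it comes apart. Each starting molecule is a six-membered ring of S6, C9, C4, C8, C7 and O1, with a carbon-carbon double bond between C4 and C8. S6 carries an oxygen outside the ring and is bonded to C9 on one side and O1 on the other, while C7 links O1 back to C8. In the hydrogen member and the trimethylsilyl member alike, C9-S6 and C7-O1 break in the same step. C9-C4 rises to a double bond, C8-C7 rises to a double bond, and C4-C8 drops to a single bond, which gives the four-carbon chain of the diene. O1-S6 rises to a double bond, and S6 departs with its two oxygens. The one change between the members sits on C4: the hydrogen member has a hydrogen there, the trimethylsilyl member a trimethylsilyl group attached through silicon. C4 is bonded directly to C9, one end of a breaking bond, and no bond to C4 breaks. Both reactions give sulfur dioxide; the hydrogen member also gives butadiene, and the trimethylsilyl member gives butadiene carrying the group on C4.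

A barrier means, for both members, the height above the reactant at its lowest located minimum; the geometries come from the gas phase for both media; the kind of energy and the level stay the same throughout: electronic energy, at B3LYP-D3(BJ)/def2-SVP; a gap is called only where it is larger than 1.0 kcal/mol.

In the gas phase, the hydrogen member has a barrier of 21.5 kcal/mol and the trimethylsilyl member one of 19.5 kcal/mol: the trimethylsilyl member has the lower barrier, by 2.0 kcal/mol.

The hydrogen member comes to a barrier of 21.3 kcal/mol in a conductor-like polarizable continuum model of acetonitrile, the trimethylsilyl member to one of 20.1 kcal/mol, a gap of 1.2 kcal/mol with the trimethylsilyl member as the lower.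

The change from the gas phase to the conductor-like model of acetonitrile moves the hydrogen member's barrier by -0.2 kcal/mol and the trimethylsilyl member's by +0.6 kcal/mol; the trimethylsilyl member's barrier less the hydrogen member's makes a gap of -2.0 kcal/mol before the change and of -1.2 kcal/mol after, a move of 0.8 kcal/mol.

Among 240 counted pairs that 221 reactions of the class form, the sizes of the moves have these medians: 0.5 kcal/mol for a barrier, 0.3 kcal/mol for a gap; for eight of ten gaps the move is 0.7 kcal/mol or less; among the 117 pairs with a called gap in the gas phase the order is the same in the conductor-like model of acetonitrile for 109, the other way round for none and too close to call for 8; this pair is one of those counted.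

Where a further pair of the class comes in, the gap in the gas phase stands for the gap in the conductor-like model of acetonitrile, give or take 0.7 kcal/mol in eight cases of ten; a single barrier moves further, though by less than twice as much: 0.5 kcal/mol in the median against 0.3 kcal/mol; what is counted is what the change of medium does to a pair's gap, not the error of the continuum model.

For this pair the gap's move is 0.8 kcal/mol: beyond the 0.7 kcal/mol that covers eight cases of ten; and the order stands: the lower barrier is the trimethylsilyl member's in the gas phase and in the conductor-like model of acetonitrile.

How often such an estimate holds was counted on some computed cases of the class; for further cases it may hold less often.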